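Let us start with the bonds. In `N[C@@H:6]1[C:3](=O)[O:2][CH2:4]1>>N[CH:6]=[CH2:4].O=[C:3]=[O:2]` a four-membered ring comes apart: C6-C3 breaks and C4-O2 breaks. What stays of the ring becomes two molecules. C6-C4 rises to a double bond in the alkene, and O2-C3 rises to a double bond in carbon dioxide. The four reacting atoms are the four ring atoms themselves.

Now we change one thing. The amino member is `N[C@H:6]1[CH2:4][O:2][C:3]1=O`, and we swap its amino group for a methyl group to get the methyl member, `C[C@H:6]1[CH2:4][O:2][C:3]1=O`. The group sits on C6, an atom that gives up one bond in this step. What does the swap do to the height of the barrier? Which of the two breaking bonds has come further at the saddle point, and is that the same bond in both members? Where does the charge sit on the ring atoms?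

We need a convention for energies here: unless something else is named, an energy here is an electronic energy at ωB97M-V/def2-TZVP on geometries from B3LYP-D3(BJ)/def2-SVP in the gas phase, and a barrier is counted from the minimum at the reactant end of the path. With that in hand, the calculation gives a pair of barriers in which the barrier in electronic energy above the minimum at the reactant end of the path at ωB97M-V/def2-TZVP//B3LYP-D3(BJ)/def2-SVP in the gas phase of the amino member and that of the methyl member lie 0.8 kcal/mol apart, which counts as about the same.

Next we look at each transition state, and we fix our terms: by bond order is meant the Wiberg bond order in the IAO basis, by charge the IAO charge, at B3LYP-D3(BJ)/def2-SVP. The varied group stands on C6. We ask about C6-C3 against its partner C4-O2. The calculation finds that at the transition state of the amino member, C4-O2 is further along than C6-C3. Turning to the other ring, C4-O2 is further along than C6-C3 at the transition state of the methyl member. As for where the saddle point lies along the path, the transition state is central in both members.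

Then the charges, beginning with the atom that carries the group. According to the calculation, the charge on C6 at the transition state of the amino member, -0.11 e, is more positive than that at the transition state of the methyl member, -0.22 e. Its neighbour across the breaking bond is the carbonyl carbon, and there the charge on C3 at the transition state of the methyl member, 0.59 e, is more positive than that at the transition state of the amino member, 0.56 e. For the remaining measures we can be brief: the two members are about the same in the mean share of their change in bond order that the two breaking bonds have made, the charge on C4, the charge on O2 and the synchronicity, all at the transition state.

What is left is where the step ends, at the alkene `C=CN` or `C=CC` beside `O=C=O`. Here the calculation finds that the reaction energy in electronic energy between the minima at the two ends of the path at ωB97M-V/def2-TZVP//B3LYP-D3(BJ)/def2-SVP in the gas phase for the methyl member, -12.5 kcal/mol, is higher than that for the amino member, -18.5 kcal/mol.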